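Bonds to sort out by their labels in `C1COC([C:9]#[N+:2][S-:7])O1.CC(C)(C)[C:8]#[CH:4]>>CC(C)(C)[c:8]1[c:9](C2OCCO2)[n:2][s:7][cH:4]1`: C9-C8 and S7-C4 are the ones to make, and none is drawn as broken. As drawn, from left to right, this step is a 1,3-dipolar cycloaddition of a nitrile sulfide to an alkyne. Left side, the nitrile sulfide: C9 is triple-bonded to N2, and N2 is bonded to S7, with a positive formal charge on N2 and a negative one on S7. C9 also carries a dioxolane ring, attached through the ring carbon that stands between the two oxygens. That dioxolane ring is five-membered, with two oxygens and three carbons. The other molecule on the left is a terminal alkyne, tert-butylacetylene: its triple bond joins C8, which bears a tert-butyl group, to C4, which bears a hydrogen. Right side, one molecule, an isothiazole with the dioxolane ring and the tert-butyl group on neighbouring ring carbons. Its ring is five-membered, with one sulfur, one nitrogen and three carbons. Going round it: S7, N2, C9, C8, C4, and back to S7. The new C9-C8 bond joins the two substituted carbons, and the new S7-C4 bond puts sulfur on the carbon with the hydrogen. Neither C9-N2 nor C8-C4 comes apart: each is triple on the left and a ring bond on the right. The product is drawn with no formal charges. The two levels differ in how the energy is computed, not in the structures: the geometries are those of B3LYP-D3(BJ)/def2-SVP; by reaction energy is meant the difference between the separate, relaxed molecules of the two sides; electronic energies in the gas phase are used throughout. For this step the calculation gives a reaction energy of -71.4 kcal/mol at B3LYP/def2-SVP and of -82.1 kcal/mol at B3LYP-D3(BJ)/def2-SVP: a shift of -10.7 kcal/mol. Among the 396 steps counted for this class, the same change of level shifts the reaction energy by -8.8 kcal/mol in the median, by -10.6 kcal/mol to -7.0 kcal/mol in eight of ten; this step is among those counted and lies under that span. As to a further step of the class, the estimate of the reaction energy at B3LYP-D3(BJ)/def2-SVP is the value at B3LYP/def2-SVP less 8.8 kcal/mol, usually to within 1.8 kcal/mol, as far as that span reaches from the median; such a margin covers the move from one level to the other and says nothing of the error left at the second. Applied to this step, the rule turns -71.4 kcal/mol into -80.2 kcal/mol (less 8.8 kcal/mol), where B3LYP-D3(BJ)/def2-SVP gives -82.1 kcal/mol; the two values lie 1.9 kcal/mol apart, outside the margin.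

How often such an estimate holds was counted on some computed cases of the class; for further cases it may hold less often.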